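`CC(C)/[CH:4]=[S+:1]/[O-:6].C[C:5](C=O)=[CH2:3]>>CC(C)[C@H:4]1[S:1][O:6][C@@:5](C)(C=O)[CH2:3]1`

`CC(C)/[CH:4]=[S+:1]/[O-:6].C[C:5](C(=O)C(F)(F)F)=[CH2:3]>>CC(C)[C@@H:4]1[S:1][O:6][C@:5](C)(C(=O)C(F)(F)F)[CH2:3]1`

One class holds both reactions shown: taken from left to right as drawn, either one is a 1,3-dipolar cycloaddition of a sulfine (a thiocarbonyl oxide) to an alkene.

The formyl member and the trifluoroacetyl member have the same sulfine on the left-hand side: C4 carries an isopropyl group and a hydrogen and is doubly bonded to S1, and S1, with a positive formal charge, is singly bonded to O6, with a negative one. The second molecule on the left-hand side of each is an alkene with a methylene end, C3, doubly bonded to C5; C5 also carries a methyl group and the acyl group that names the member. The right-hand side of each is one neutral molecule, a five-membered ring of the atoms C4, S1, O6, C5 and C3. Two bonds form in both reactions: C4-C3 and O6-C5. C4-S1 drops to a single bond, and C3-C5 drops to a single bond. No bond between labelled atoms is gone as drawn; the two formal charges are. The one group that is changed is the group on C5: formyl in the one member, trifluoroacetyl in the other. On the left-hand side it sits on an alkene carbon, on the right-hand side on the ring carbon bonded to O6 and C3; on both sides it is bonded directly to C5, an atom whose bonds change. Its carbonyl carbon, next to C5, carries a hydrogen in the formyl member and a trifluoromethyl group in the trifluoroacetyl member.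

Either member's reaction energy is a difference between the separate, relaxed molecules of the two sides: right-hand side less left-hand side; which member has the lower, that is the more negative, reaction energy is said only for differences above 1.0 kcal/mol; the four numbers rest on the structures optimised at B3LYP-D3(BJ)/def2-SVP; the reaction energies compared are electronic ones, for the gas phase. The formyl member has a reaction energy of -34.8 kcal/mol at M06-2X/def2-TZVP, the trifluoroacetyl member one of -33.5 kcal/mol; the difference comes to 1.3 kcal/mol, and the lower value belongs to the formyl member. At ωB97M-V/def2-TZVP the reaction energy of the formyl member is -34.5 kcal/mol and that of the trifluoroacetyl member -34.0 kcal/mol: too close to call, the difference being 0.5 kcal/mol. On paper, the trifluoroacetyl member's reaction forwards and the formyl member's backwards add up to an exchange, whose energy is the trifluoroacetyl member's reaction energy less the formyl member's. On going from M06-2X/def2-TZVP to ωB97M-V/def2-TZVP the reaction energy of the formyl member shifts by +0.3 kcal/mol, the one of the trifluoroacetyl member by -0.5 kcal/mol: the difference goes from +1.3 kcal/mol to +0.5 kcal/mol, a change of 0.8 kcal/mol. The count for this class covers 480 pairs built from 376 reactions: by size, reaction energies shift by 0.6 kcal/mol in the median and differences change by 0.3 kcal/mol; eight in ten differences change by no more than 0.7 kcal/mol; a lower member can be named at M06-2X/def2-TZVP in 354 pairs: at ωB97M-V/def2-TZVP the same member is lower in 334, the other in none, and the call is too close in 20; that count includes this pair. For a pair of the class that was not counted, the difference at M06-2X/def2-TZVP is kept as the estimate at ωB97M-V/def2-TZVP, with 0.7 kcal/mol either way covering eight cases out of ten; the lower member stays the lower in 334 of 354 pairs that can be ranked; the 0.3 kcal/mol of a difference compares with 0.6 kcal/mol for a reaction energy on its own: at least double; the 0.7 kcal/mol reflects how the differences scatter, not how accurate either level is. This pair: a change of 0.8 kcal/mol in the difference, outside the 0.7 kcal/mol that covers eight pairs in ten; the ranking that can be given at M06-2X/def2-TZVP, with the formyl member lower, is too close to call at ωB97M-V/def2-TZVP.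

How often such an estimate holds was counted on some computed cases of the class; for further cases it may hold less often.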